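Look at `[O:9]=[C:6]1[CH2:7][CH:5]=[C:3](C2CCC2)[CH2:2]1`, a ketone built on a five-membered ring, with a cyclobutyl group on that ring. The carbonyl carbon C6 carries O9 and stands between two methylene carbons, C2 and C7. C2 is bonded to C3, which carries the cyclobutyl group. C3 is double-bonded to C5, which bears one hydrogen and links on to C7.

What has to happen? C7-C6 breaks and C2-C6 breaks, and C6 leaves with O9 as carbon monoxide, `[C-]#[O+]`. What remains is the diene `[CH2:7]=[CH:5][C:3](=[CH2:2])C1CCC1`, with the cyclobutyl group on its internal carbon C3. C7-C5 rises to a double bond, C3-C2 rises to a double bond, C6-O9 rises to a triple bond and C5-C3 drops to a single bond.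

How high should this climb be? The forecaster reasoned that breaking two carbon-carbon single bonds would cost more than one new pi system could repay. It expected carbon monoxide to give back little, since the carbon-oxygen double bond would already be largely in place in the ketone, but this reasoning is mistaken: that bond becomes a much stronger triple bond in carbon monoxide. It judged the gains from the conjugated diene and from opening the ring to be small, so the reaction should be clearly uphill. The forecaster reasoned that much bond breaking would come before the diene could help, so the barrier should sit well above the products. The cyclobutyl group on C3 should change either figure only slightly.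

Now to the calculation. Energies are given in electronic energy at ωB97M-V/def2-TZVP//B3LYP-D3(BJ)/def2-SVP in the gas phase, unless something else is named, and a barrier is counted from the reactant at its lowest located minimum. For the saddle point of this extrusion, the calculation arrives at a 56.9 kcal/mol barrier in electronic energy above the reactant at its lowest located minimum at ωB97M-V/def2-TZVP//B3LYP-D3(BJ)/def2-SVP in the gas phase. The blind forecast of 50.0 kcal/mol for the barrier in electronic energy above the reactant at its lowest located minimum at ωB97M-V/def2-TZVP//B3LYP-D3(BJ)/def2-SVP in the gas phase was 6.9 kcal/mol too low. And the two sides as separate molecules? There you have a reaction energy in electronic energy between the separate, relaxed molecules of the two sides at ωB97M-V/def2-TZVP//B3LYP-D3(BJ)/def2-SVP in the gas phase that comes to 25.5 kcal/mol. As to that overall balance, the blind forecast of 17.0 kcal/mol for the reaction energy in electronic energy between the separate, relaxed molecules of the two sides at ωB97M-V/def2-TZVP//B3LYP-D3(BJ)/def2-SVP in the gas phase was 8.5 kcal/mol too low.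

Is the first barrier the only number you can quote for this saddle point? Bring in the zero-point energy and you have a 54.4 kcal/mol barrier in electronic energy with zero-point energy above the reactant at its lowest located minimum at ωB97M-V/def2-TZVP//B3LYP-D3(BJ)/def2-SVP in the gas phase. Enthalpy is the next kind. The enthalpy of activation is the heat content of the saddle point minus that of the reactant, with zero-point and thermal energy and the pressure-volume term included. For this step it comes as a 54.8 kcal/mol barrier in enthalpy above the reactant at its lowest located minimum at ωB97M-V/def2-TZVP//B3LYP-D3(BJ)/def2-SVP in the gas phase. Move on to free energy and you reach a 53.9 kcal/mol barrier in free energy (harmonic, 1 atm) above the reactant at its lowest located minimum at ωB97M-V/def2-TZVP//B3LYP-D3(BJ)/def2-SVP in the gas phase. What about the low modes? Treated after Grimme, they give a 54.0 kcal/mol barrier in free energy (low modes after Grimme, 1 atm) above the reactant at its lowest located minimum at ωB97M-V/def2-TZVP//B3LYP-D3(BJ)/def2-SVP in the gas phase. Last comes the standard state, where you find a 53.9 kcal/mol barrier in free energy (harmonic, 1 M) above the reactant at its lowest located minimum at ωB97M-V/def2-TZVP//B3LYP-D3(BJ)/def2-SVP in the gas phase and, with the Grimme treatment, a 54.0 kcal/mol barrier in free energy (low modes after Grimme, 1 M) above the reactant at its lowest located minimum at ωB97M-V/def2-TZVP//B3LYP-D3(BJ)/def2-SVP in the gas phase.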